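`CC(=O)N(C)[C:9](=[CH2:3])[CH2:1][Se@:2](C)=[O:7]>>CC(=O)N(C)[C:9]([CH2:3][O:7][Se:2]C)=[CH2:1]`

`CC(C)(C)O[C:9](=[CH2:3])[CH2:1][Se@@:2](C)=[O:7]>>CC(C)(C)O[C:9]([CH2:3][O:7][Se:2]C)=[CH2:1]`

Taken from left to right as drawn, each of the two reactions is a [2,3]-sigmatropic rearrangement of an allylic sulfoxide or selenoxide (the Mislow-Evans type).

The two structures differ in one group, the one on C9: acetyl(methyl)amino in the acetyl(methyl)amino member, tert-butoxy in the tert-butoxy member. The left-hand side of each reaction is an allylic selenoxide. There C9 is double-bonded to the terminal methylene carbon C3 and single-bonded to the methylene carbon C1, C1 bears the selenium atom Se2, and Se2 carries a methyl group and the doubly bonded oxygen O7. On the right-hand side C9 is double-bonded to C1, the terminal methylene carbon of the product, and single-bonded to C3, and the chain runs on from C3 through O7 to Se2. In both reactions C3-O7 is the new bond and C1-Se2 is lost; C9-C1 rises to a double bond, while C3-C9 and Se2-O7 each drop to a single bond. The changed group is attached to C9 on both sides, an atom whose bonds change, and C9 is flanked by C1 and C3. Se2 and O7 lie further off: beyond C1 on the left-hand side, beyond C3 on the right-hand side.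

Lower means more negative or less positive, and a lower member is named only where the two differ by more than 1.0 kcal/mol; a reaction energy is, for both members, the difference between the reactant and the product, each at its lowest located minimum, left-hand side subtracted from right-hand side; gas phase and electronic energy are common to the four reaction energies; at neither level is a structure relaxed again: reactants and products stand as optimised at B3LYP-D3(BJ)/def2-SVP.

At B3LYP-D3(BJ)/def2-SVP the acetyl(methyl)amino member shows a reaction energy of -14.9 kcal/mol, the tert-butoxy member one of -16.8 kcal/mol; the two differ by 1.9 kcal/mol, with the tert-butoxy member the lower.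

The acetyl(methyl)amino member has a reaction energy of -9.2 kcal/mol at B3LYP-D3(BJ)/def2-TZVP, the tert-butoxy member one of -10.1 kcal/mol: a difference of 0.9 kcal/mol, too close to call.

On paper, the tert-butoxy member's reaction forwards and the acetyl(methyl)amino member's backwards add up to an exchange, whose energy is the tert-butoxy member's reaction energy less the acetyl(methyl)amino member's.

On going from B3LYP-D3(BJ)/def2-SVP to B3LYP-D3(BJ)/def2-TZVP the reaction energy of the acetyl(methyl)amino member shifts by +5.7 kcal/mol, the one of the tert-butoxy member by +6.7 kcal/mol; that takes the difference from -1.9 kcal/mol to -0.9 kcal/mol: a change of 1.0 kcal/mol.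

For this class the count runs over 155 pairs, which draw on 130 reactions: 0.5 kcal/mol is the median size of a difference's change, 11.9 kcal/mol that of a reaction energy's shift; in eight pairs out of ten the change is 1.0 kcal/mol or less; 103 pairs can be ranked at B3LYP-D3(BJ)/def2-SVP, and at B3LYP-D3(BJ)/def2-TZVP the ranking is unchanged in 83, reversed in 1 and lost, as too close, in 19; this pair was itself counted for the class.

Given a further pair from this class, the difference at B3LYP-D3(BJ)/def2-SVP serves as the estimate at B3LYP-D3(BJ)/def2-TZVP, to within 1.0 kcal/mol eight times out of ten; of the 103 ranked pairs the ranking survives in 83; single reaction energies are shifted at least twice as much, 11.9 kcal/mol against 0.5 kcal/mol in the median; the accuracy of either level is not what these counts test.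

Carried over unchanged, this pair's difference would be off by 1.0 kcal/mol, within the 1.0 kcal/mol allowed; the tert-butoxy member lies lower at B3LYP-D3(BJ)/def2-SVP, while at B3LYP-D3(BJ)/def2-TZVP no lower member can be named.

How often such an estimate holds was counted on some computed cases of the class; for further cases it may hold less often.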